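`C[N:7]1[C:9](=O)[CH2:4][C@H:1]1c1c(F)c(F)c(F)c(F)c1F`

The bonds to look at are C4-C9 and C1-N7, in this reaction: `C[N:7]1[C:9](=O)[CH2:4][C@H:1]1c1c(F)c(F)c(F)c(F)c1F>>C[N:7]=[C:9]=O.Fc1c(F)c(F)c([CH:1]=[CH2:4])c(F)c1F`.

As drawn, from left to right, this step is a [2+2] cycloreversion of a beta-lactam to an alkene and an isocyanate.

What is the reactant? It is `C[N:7]1[C:9](=O)[CH2:4][C@H:1]1c1c(F)c(F)c(F)c(F)c1F`, built on a four-membered ring of N7, C9, C4 and C1. N7 is the ring nitrogen and carries a methyl group. C9 is the carbonyl carbon, bonded to N7 and to C4, with its oxygen outside the ring. C4 is a methylene carbon lying between C9 and C1. C1 is a stereocentre: it carries one hydrogen and a pentafluorophenyl group, whose ring has a fluorine atom on each of its five remaining carbons, and it closes the lactam ring through its bond to N7.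

Which bonds are lost? C4-C9 breaks, and C1-N7 breaks. These two stand opposite each other in the four-membered ring and share no atom, and two bonds are drawn as breaking with none drawn as forming.

What is new in the products? C4-C1 rises to a double bond, and N7-C9 rises to a double bond. One product is `[CH2:4]=[CH:1]c1c(F)c(F)c(F)c(F)c1F`, in which C1 bears the pentafluorophenyl group and C4 is now a terminal methylene end. The other is `C[N:7]=[C:9]=O`, in which C9 bears a double bond to N7 and a double bond to oxygen, and N7 bears the methyl group.

Barriers from the reactant at its lowest located minimum, in electronic energy, in the gas phase, on geometries optimised at B3LYP-D3(BJ)/def2-SVP.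

From B3LYP-D3(BJ)/def2-SVP to B3LYP-D3(BJ)/def2-TZVP this step's barrier goes from 52.1 kcal/mol to 47.5 kcal/mol: by -4.6 kcal/mol.

In its class, 43 steps computed alike, the same change comes to -4.8 kcal/mol in the median and to between -5.3 kcal/mol and -4.2 kcal/mol in eight of ten: this step lies inside that span.

With the median of the class added, the barrier at B3LYP-D3(BJ)/def2-SVP met the one at B3LYP-D3(BJ)/def2-TZVP within 0.6 kcal/mol in eight of ten or more of the counted steps; the same sum and allowance serve for a next step computed alike.

On this step itself the barrier at B3LYP-D3(BJ)/def2-SVP lies 4.6 kcal/mol from the one at B3LYP-D3(BJ)/def2-TZVP; the median added brings it to 47.3 kcal/mol, 0.2 kcal/mol away: within the allowance.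

This step is one of the 43 steps counted. This step's barrier is better taken from ωB97M-V/def2-TZVP, which on the same geometries gives 58.1 kcal/mol.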